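How do these two molecules join into a single ring, and what does the joining cost?

Begin with the ring of atoms in which the bonds change, and with the drawing that labels them: `COC(=O)[C:9](C#N)=[N+:8]=[N-:6].C1COC([C:4]#[N:7])O1>>COC(=O)[C@:9]1(C#N)[N:8]=[N:6][N:7]=[C:4]1C1OCCO1`. Its five atoms are C9, N8, N6, N7 and C4. As drawn, from left to right, this step is a 1,3-dipolar cycloaddition of a diazo compound to a cyano group. Partner A is `COC(=O)[C:9](C#N)=[N+:8]=[N-:6]`, which bears N6, N8 and C9, and partner B is `[N:7]#[C:4]C1OCCO1`, which bears C4 and N7.

Now read the drawing. In partner A, C9 carries an ester group and a cyano group, and N8 stands between C9 and the end atom N6. In partner B, C4 is triply bonded to N7 and carries a ring with two oxygen atoms. Two bonds form: C9-C4 and N6-N7. C9-N8 drops to a single bond, and C4-N7, a triple bond as drawn, is a double bond in the product. That leaves several questions. How long are the new bonds at the transition state? Which partner gives up electrons? What does it cost to bend each partner into shape? How high is the barrier, and where does the step end?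

Take the lengths. The optimised structure has 1.95 Å for C9-C4 and 2.12 Å for N6-N7 at the transition state. The path ends with C9-C4 measuring 1.51 Å at the product end of the path and N6-N7 measuring 1.46 Å.

Next, a word on terms: the charges are IAO charges and the bond orders are of Wiberg's kind, in the IAO basis, at B3LYP-D3(BJ)/def2-SVP. How far has each new bond come? C9-C4 has covered 49% of the way to its product bond order at the transition state, and N6-N7 has covered 35% of the way to its product bond order. On average the two forming bonds stand at 42% of their change in bond order, and the transition state is central. Among the bonds already drawn in the partners, the saddle point has a C9-N8 bond order of 1.08 at the transition state, a C4-N7 bond order of 2.41 and an N8-N6 bond order of 2.36. Along the path the bonds change in one stage, with a synchronicity of 0.84 at the transition state.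

Which way does charge move? Partner A has given up 0.09 e of charge at the transition state, and partner B has taken up 0.09 e of charge at the transition state. Which pairing of frontier orbitals has the narrower gap? The gap from the HOMO of partner B to the LUMO of partner A at B3LYP-D3(BJ)/def2-SVP, 5.2 eV, is smaller than the gap from the HOMO of partner A to the LUMO of partner B at B3LYP-D3(BJ)/def2-SVP, 7.6 eV.

Now the energies. Unless something else is named, an energy here is an electronic energy at ωB97X-D/def2-TZVP on geometries from B3LYP-D3(BJ)/def2-SVP in the gas phase and a barrier is counted from the separated molecules. What does the bending cost? The electronic distortion energy of partner A at B3LYP-D3(BJ)/def2-SVP in the gas phase, 30.7 kcal/mol, is larger than that of partner B, 12.1 kcal/mol. Between the bent partners the calculation finds an electronic interaction energy of -23.4 kcal/mol between the two distorted partners at the transition state at B3LYP-D3(BJ)/def2-SVP in the gas phase.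

How high is the climb? The step has a barrier of 28.0 kcal/mol in electronic energy above the separated molecules at ωB97X-D/def2-TZVP//B3LYP-D3(BJ)/def2-SVP in the gas phase. Where does it end? The two sides are separated by a -0.3 kcal/mol reaction energy in electronic energy between the separate, relaxed molecules of the two sides at ωB97X-D/def2-TZVP//B3LYP-D3(BJ)/def2-SVP in the gas phase.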